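`COC(=O)[C:4](/[CH:2]=[N:8]/c1ccco1)=[N+:3]=[N-:5]`

Which bonds are new and which are gone between the two sides of the step below, and what does the calculation give for it? A methyl ester group and a diazo group sit on C4, and the neighbouring C2 is an imine carbon whose partner N8 carries a furan ring: `COC(=O)[C:4](/[CH:2]=[N:8]/c1ccco1)=[N+:3]=[N-:5]>>COC(=O)[c:4]1[cH:2][n:8](-c2ccco2)[n:5][n:3]1`. As drawn, from left to right, this step is a ring closure of an alpha-diazoimine to a 1,2,3-triazole. On the left stands a single molecule, and its diazo group runs from C4 through N3 to N5. C2 bears one hydrogen, and the furan ring is bound to N8 through the carbon next to its ring oxygen. The formal charges on this side are plus on N3 and minus on N5. On the right stands a single molecule again, whose triazole ring has five atoms, three of them nitrogen, and which carries no formal charge. The new bond is N8-N5, which joins the imine nitrogen to the end nitrogen of the diazo group and closes the ring. No bond breaks as drawn. With the ring written in localised bonds, N8-C2 drops to a single bond, C2-C4 rises to a double bond, and the carbon-nitrogen bond of the diazo group drops to a single bond. In this class one molecule becomes another; the two reaction energies told here are taken between the reactant and the product, each at its lowest located minimum, as the product side's energy less the reactant side's; energies, geometries and harmonic frequencies alike come from B3LYP-D3(BJ)/def2-SVP, gas phase. The electronic reaction energy of this step, -6.8 kcal/mol, becomes -5.1 kcal/mol with zero-point energy: the correction amounts to +1.7 kcal/mol. Zero-point energy is what vibrations hold even at absolute zero; as many molecules leave as entered, and what changes is how stiff the vibrations are. Across all classes, over 14,077 computed steps in which one molecule becomes another (none larger than 26 non-hydrogen atoms), the median correction is 0.0 kcal/mol, four in five from -0.9 kcal/mol to +1.8 kcal/mol; so a step of no known class is estimated by its electronic reaction energy unchanged, with 1.8 kcal/mol as the margin. Set apart as this class, 92 counted steps show a median correction of +2.1 kcal/mol, with +1.8 kcal/mol to +2.5 kcal/mol for four in five; the step told here stands under that range. The reaction energy with zero-point energy of a further step of this class is estimated by its electronic reaction energy plus 2.1 kcal/mol, the margin being 0.4 kcal/mol, as far as that range reaches from the median; both margins are on the correction between the two kinds of energy, neither on the level's own error. This step by the coarser rule: -6.8 kcal/mol unchanged, against -5.1 kcal/mol from the calculation, a gap of 1.7 kcal/mol, inside that rule's margin of 1.8 kcal/mol. The class's rule on this step: -6.8 kcal/mol plus 2.1 kcal/mol gives -4.7 kcal/mol, 0.4 kcal/mol from the computed -5.1 kcal/mol, inside the class's margin of 0.4 kcal/mol; of the two the class's rule lands nearer; a step beyond the end of the class's range that lies nearer the median can still lie inside the class's margin, which is that range's longer side.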